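`CN(C)C(=O)[CH:5]=[N+:8]=[N-:3].N#C[C:1]#[C:6]C#N`

C5 of the diazo compound `CN(C)C(=O)[CH:5]=[N+:8]=[N-:3]` carries one hydrogen and the carbonyl carbon of a dimethylamide group, whose nitrogen holds two methyl groups. C5 is doubly bonded to N8, which is drawn with a formal positive charge, and N8 is doubly bonded to the terminal N3, which is drawn with a formal negative charge. Neither nitrogen bears a substituent. The partner `N#C[C:1]#[C:6]C#N` has a carbon-carbon triple bond between C1 and C6, and each of these two carbons carries one cyano group. C1 and C6 therefore bear the same group, and the partner holds no hydrogen. The step as a whole is drawn as `CN(C)C(=O)[CH:5]=[N+:8]=[N-:3].N#C[C:1]#[C:6]C#N>>CN(C)C(=O)[C@H:5]1[N:8]=[N:3][C:6](C#N)=[C:1]1C#N`.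

As drawn, from left to right, this step is a 1,3-dipolar cycloaddition of a diazo compound to an alkyne.

Reading the two sides atom by atom, two bonds form, both between the partners. C5-C1 is a new bond from the carbon that bears the dimethylamide group to one alkyne carbon, and N3-C6 is a new bond from the terminal nitrogen to the other alkyne carbon. C5-N8 drops to a single bond. C1-C6 is drawn triple in the partner and double in the product. The formal charges on N8 and N3 are absent from the drawn product. The atoms C5, N8, N3, C6 and C1, joined in that sequence, make up a five-membered ring in the product. Its C5 carries four different neighbours: hydrogen, the amide carbonyl carbon, N8 and C1. The dimethylamide group thus stands on the one ring carbon that bears a hydrogen, with N8 on one side of it and C1 on the other. One cyano group sits on C1, next to C5, and the other sits on C6, next to N3. The carbonyl group and both cyano groups are drawn unchanged on the two sides of the reaction. At the saddle point, C5, N8, N3, C6 and C1 form a ring of five atoms, and the amide carbonyl group is s-cis to the C5-N8 bond.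

Energies are electronic, at B3LYP-D3(BJ)/def2-SVP in the gas phase, counted from the complex of the two partners; how far a bond has come means the share made of its change in Wiberg bond order between the path's two ends. 16.3 kcal/mol is the barrier, -33.5 kcal/mol the reaction energy. The saddle point in numbers: C5-C1 2.15 Å (bond order 0.35) and N3-C6 2.33 Å (bond order 0.24). There the two forming bonds have come 29% of their way on the mean; in its class, 233 steps computed alike, the median is 27% and eight of ten lie between 23% and 30%: this step lies at the upper edge of that span, within a point of its end. These steps split at their median reaction energy, -44.0 kcal/mol: the more downhill half has its saddle points at a median of 25%, the other half at 28%: in this class the bonds have come less far at the saddle points of the more downhill steps; this step is of the less downhill half. The 87 classes computed alike, cut in three by their median reaction energies: in the most downhill third (-107.9 kcal/mol to -31.5 kcal/mol) the classes' saddle points lie at a median of 27%, in the middle third at 39%, in the third at the uphill end (-9.5 kcal/mol to +39.7 kcal/mol) at 51%; this step's class, at -44.0 kcal/mol, is of the first third; for related steps textbooks know this direction, the more downhill the earlier the saddle point, as the Hammond postulate. A next step of this step's class has 4 points to allow for around the class's median: eight of ten or more of its steps keep within that; less far the more downhill that next step is. This step's reaction energy is better taken from ωB97M-V/def2-TZVP, which on the same geometries gives -41.5 kcal/mol. At ωB97M-V/def2-TZVP the median reaction energy for this step's class would be about -49 kcal/mol in place of -44.0 kcal/mol.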